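`COC(=O)CC[C:9](=[O:2])[CH2:4][SiH3:6]>>COC(=O)CC[C:9]([O:2][SiH3:6])=[CH2:4]`

`CC(C)(C)C[C:9](=[O:2])[CH2:4][SiH3:6]>>CC(C)(C)C[C:9]([O:2][SiH3:6])=[CH2:4]`

The pair shown is made of two reactions of a single class: from left to right as drawn, a 1,3-shift of a silyl group from carbon to oxygen each time.

Both reactions share a reacting core of four atoms: the ketone carbon C9, its oxygen O2, the methylene carbon C4 bonded to C9, and the silicon Si6 of the silyl group on C4. That core makes up the reacting end of the left-hand side in the (methoxycarbonyl)methyl member and in the tert-butyl member. Each right-hand side has a terminal methylene at C4, double-bonded to C9, and the silyl group on O2. In both members the Si6-O2 bond forms and the Si6-C4 bond breaks; C4-C9 rises to a double bond, and C9-O2 drops to a single bond. The third substituent on C9 is an unlabelled methylene carbon in both members, and the one group that is changed stands on that methylene. The (methoxycarbonyl)methyl group consists of a methylene joined to the carbonyl carbon of a methyl ester; the tert-butyl group is a quaternary carbon bearing three methyl groups. Each group sits further off from the atoms whose bonds change: that one methylene stands between the group and C9, on the left-hand side and on the right-hand side.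

Only the medium changes; the reaction energies stay electronic and at B3LYP-D3(BJ)/def2-SVP; reactants and products keep their gas-phase structures, and the solvent model is applied to these in a single-point calculation; two reaction energies within 1.0 kcal/mol of each other are too close to call; otherwise the more negative one is named as the lower; either member's reaction energy is a difference between the reactant and the product, each at its lowest located minimum: right-hand side less left-hand side.

In the gas phase the reaction energy of the (methoxycarbonyl)methyl member is -3.9 kcal/mol and that of the tert-butyl member -5.2 kcal/mol; the tert-butyl member's reaction energy is the lower of the two, by 1.3 kcal/mol.

The (methoxycarbonyl)methyl member has a reaction energy of -1.8 kcal/mol in a conductor-like polarizable continuum model of acetonitrile, the tert-butyl member one of -2.8 kcal/mol, 1.0 kcal/mol from each other: no lower member is named.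

On paper, the tert-butyl member's reaction forwards and the (methoxycarbonyl)methyl member's backwards add up to an exchange, whose energy is the tert-butyl member's reaction energy less the (methoxycarbonyl)methyl member's.

Between the gas phase and the conductor-like model of acetonitrile the shifts in reaction energy are +2.1 kcal/mol for the (methoxycarbonyl)methyl member, +2.4 kcal/mol for the tert-butyl member; the difference between the two changes by 0.3 kcal/mol, from -1.3 kcal/mol to -1.0 kcal/mol.

In this class, where 196 pairs of 185 reactions are counted, by size, reaction energies shift by 1.9 kcal/mol in the median and differences change by 0.4 kcal/mol; eight in ten differences change by no more than 0.7 kcal/mol; a lower member is named in the gas phase in 145 pairs; in the conductor-like model of acetonitrile that member stays lower in 135, gives way in none, and the call is too close in 10; this pair is part of that count.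

For one more pair from the class, take the difference in the conductor-like model of acetonitrile to be its value in the gas phase: within 0.7 kcal/mol of that value eight times out of ten; in 135 of the 145 ranked pairs the lower member stays the same; one reaction energy alone shifts by 1.9 kcal/mol in the median, at least double the 0.4 kcal/mol of a difference; agreement between the two settings is counted; the accuracy of the continuum model is a separate matter.

This pair's own difference changes by 0.3 kcal/mol between the two settings, within the rule's 0.7 kcal/mol; in the gas phase the lower reaction energy belongs to the tert-butyl member; in the conductor-like model of acetonitrile the call is too close.

How often such an estimate holds was counted on some computed cases of the class; for further cases it may hold less often.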